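What do the drawn structures show before any energy is asked for? In `Fc1cccc(/[CH:3]=[CH:9]\[CH2:5][O:1][CH:4]=[CH2:2])c1` the oxygen O1 links a vinyl group, C4 and C2, to an allyl unit made of C5, C9 and C3. C3 carries the fluorophenyl ring, with the fluorine at the meta position of that ring. In `Fc1cccc([C@H:3]([CH2:2][CH:4]=[O:1])[CH:9]=[CH2:5])c1` C3 is bonded to C2, and O1 belongs to an aldehyde group. Reading one against the other, C2-C3 forms and O1-C5 breaks. C4-O1 rises to a double bond, and so does C5-C9, while C2-C4 drops to a single bond and C9-C3 drops to a single bond. The reacting atoms form a ring of six atoms at the transition state, in the chair shape.

How high would one put the climb from the structures alone? The forecaster reasoned that the aryl group on C3 conjugates with the reacting alkene and should steady the character building at C3. It thought the meta fluorine too remote to count, and it thought the unsubstituted vinyl ether would add no further help. The barrier was therefore expected to lie somewhat below that of the unsubstituted parent rearrangement. For the reaction energy, the forecaster argued that a carbonyl group replacing an alkene should pay well, and that the lost conjugation of the aryl group with the alkene would take part of the gain back.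

An energy needs its convention stated: the level is ωB97M-V/def2-TZVP//B3LYP-D3(BJ)/def2-SVP in the gas phase and the energies are given in electronic energy, unless something else is named; a barrier is counted from the reactant at its lowest located minimum. With that fixed, the saddle point stands as a 36.0 kcal/mol barrier in electronic energy above the reactant at its lowest located minimum at ωB97M-V/def2-TZVP//B3LYP-D3(BJ)/def2-SVP in the gas phase. On the height of the climb, the blind forecast of 24.0 kcal/mol for the barrier in electronic energy above the reactant at its lowest located minimum at ωB97M-V/def2-TZVP//B3LYP-D3(BJ)/def2-SVP in the gas phase was 12.0 kcal/mol too low. The blind forecast of -15.0 kcal/mol for the reaction energy in electronic energy between the separate, relaxed molecules of the two sides at ωB97M-V/def2-TZVP//B3LYP-D3(BJ)/def2-SVP in the gas phase was 0.8 kcal/mol too high, which counts as a hit.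

From where is the climb counted? Taken along the path itself, the calculation has a 34.0 kcal/mol barrier in electronic energy above the minimum at the reactant end of the path at ωB97M-V/def2-TZVP//B3LYP-D3(BJ)/def2-SVP in the gas phase.

What do other levels say of the same geometries? Side by side, keeping the structures of the saddle point and of the minima on both sides as B3LYP-D3(BJ)/def2-SVP gave them, the barrier in electronic energy above the reactant at its lowest located minimum in the gas phase is 30.5 kcal/mol at B3LYP-D3(BJ)/def2-SVP, 28.7 kcal/mol at B3LYP-D3(BJ)/6-31G(d), 33.6 kcal/mol at PBE0-D3(BJ)/def2-SVP, 32.0 kcal/mol at PBE0-D3(BJ)/def2-TZVP and 36.0 kcal/mol at ωB97M-V/def2-TZVP. Against the geometry's own level, in electronic energy in the gas phase, the change from B3LYP-D3(BJ)/def2-SVP to PBE0-D3(BJ)/def2-SVP//B3LYP-D3(BJ)/def2-SVP raises the barrier, counted from the reactant at its lowest located minimum, by 3.1 kcal/mol. With the other basis, in electronic energy in the gas phase, the change from B3LYP-D3(BJ)/def2-SVP to B3LYP-D3(BJ)/6-31G(d)//B3LYP-D3(BJ)/def2-SVP lowers the barrier, counted from the reactant at its lowest located minimum, by 1.8 kcal/mol.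

What does a surrounding medium do? For acetonitrile, going from the gas phase to the SMD (solvation model based on density) continuum model of acetonitrile at B3LYP-D3(BJ)/def2-SVP, in electronic energy, lowers the barrier, counted from the reactant at its lowest located minimum, by 1.2 kcal/mol. For toluene, going from the gas phase to the SMD (solvation model based on density) continuum model of toluene at B3LYP-D3(BJ)/def2-SVP, in electronic energy, moves the barrier, counted from the reactant at its lowest located minimum, by 0.6 kcal/mol, which counts as about the same.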